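Look at what each molecule carries before you think about bonds. Here is one of them, `C1CC1[C:2]#[N+:1][O-:9]`: a cyclopropyl group sits on C2, C2 is joined to N1 by a triple bond, and N1 carries O9. The formal charges are plus on N1 and minus on O9. The other is `CC[C:8](C)=[CH2:4]`. Its C8 bears a methyl group and an ethyl group, and its C4 is a methylene end, joined to C8 by a double bond. The whole reaction as drawn is `C1CC1[C:2]#[N+:1][O-:9].CC[C:8](C)=[CH2:4]>>CC[C@:8]1(C)[O:9][N:1]=[C:2](C2CC2)[CH2:4]1`.

What can you read from the product? Start from the cyclopropyl group: it still sits on C2, and C2 now has C4 as a neighbour. Now find O9: it sits on C8, the carbon with the methyl and ethyl groups. So two bonds form, C2-C4 and O9-C8. Which end meets which? The methylene end C4 meets the carbon C2, and the substituted end C8 meets the oxygen O9.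

Count the new ring in the product: C8, O9, N1, C2, C4, five atoms. The nitrile oxide supplies three atoms in a row, the alkene supplies two. O9 stays on N1, and no bond breaks. What happens to the multiple bonds? C4-C8 drops to a single bond. C2-N1 is triple in the reactant and double in the product, and the formal charges are gone. The cyclopropyl group is a ring of three carbons, and none of its bonds changes. C8 now holds four different groups, O9, C4, the methyl and the ethyl, and the product is drawn with one configuration there.

At the saddle point the reacting atoms form a ring of five atoms, and C2-C4 and O9-C8 form in the same step. How high is the barrier to reach it?

Energies are electronic, at B3LYP-D3(BJ)/def2-SVP; the barrier is counted from the complex of the two partners; each number in a solvent rests on single points at the gas-phase geometries and is set against the gas phase; 0.5 kcal/mol or less counts as about the same. For this ring closure the calculation finds a barrier of 14.6 kcal/mol in the gas phase. For acetonitrile, the conductor-like model raises the barrier by 0.6 kcal/mol; SMD raises it by 0.6 kcal/mol. For toluene, the conductor-like model raises the barrier by 0.4 kcal/mol; SMD raises it by 0.4 kcal/mol: both count as about the same as in the gas phase. Between the two solvents in the conductor-like model the barrier differs by 0.2 kcal/mol, which counts as about the same. The charges are IAO charges. The labelled atoms are C2, N1 and O9 of the nitrile oxide and C4 and C8 of the alkene; at them C2-C4 and O9-C8 form, C4-C8 drops to a single bond, and C2-N1 goes from triple to double as drawn. Signs aside, the labelled atoms bear about as much charge at the transition state as at the reactant end of the path. Of every 100 steps computed alike whose labelled atoms bear about as much charge, signs aside, at the transition state, acetonitrile in the conductor-like model lowers the barrier in 51, leaves it about the same in 33 and raises it in 16: this step is one of the 16 with the higher barrier; in SMD acetonitrile raises this step's barrier.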